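What can be taken from the drawing alone, before any energy is brought in? Here is the step: `CO/[C:5](=[N:9]\C)[N-:1][N+:2]#[C:7]c1ccccc1F>>CO[c:5]1[n:9](C)[c:7](-c2ccccc2F)[n:2][n:1]1`. C7 carries the fluorophenyl ring and is triply bonded to N2, which has a formal positive charge. N1, next to N2, has a formal negative charge and is joined to C5. C5 carries the methoxy group and is double-bonded to N9, and N9 carries the methyl group. Exactly one new bond is drawn: C7-N9 forms. In the product, a five-membered ring carries the methoxy, methyl and fluorophenyl groups. With alternating bonds drawn in that ring, N1-C5 rises to a double bond, N2-C7 drops to a double bond and C5-N9 drops to a single bond.

The step drawn here, read from left to right, is a ring closure of an N-imidoyl nitrile imine to a 4H-1,2,4-triazole.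

How high is the barrier to this closure? A sceptic wants more than one figure answered here. From which point is the height counted, and does it hold when the level of theory changes? Each of these has to be settled separately, and the convention comes ahead of any figure: unless something else is named, an energy here is an electronic energy at ωB97M-V/def2-TZVP on geometries from B3LYP-D3(BJ)/def2-SVP in the gas phase and a barrier is counted from the reactant at its lowest located minimum. On that convention, the calculation assigns the ring closure a barrier of 5.0 kcal/mol in electronic energy above the reactant at its lowest located minimum at ωB97M-V/def2-TZVP//B3LYP-D3(BJ)/def2-SVP in the gas phase.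

Now the starting point. Only one molecule enters the step as drawn, so there are no separated partners to reckon with. The minimum at the reactant end of the path is a starting point of its own, and it deserves its own check. Counted from there, the step has a barrier of 5.0 kcal/mol in electronic energy above the minimum at the reactant end of the path at ωB97M-V/def2-TZVP//B3LYP-D3(BJ)/def2-SVP in the gas phase.

What happens to the height when the structures stay fixed and only the method of the energy changes? The comparison needs all the levels side by side: on the geometries optimised at B3LYP-D3(BJ)/def2-SVP, the saddle point's and those of the minima on both sides, the barrier in electronic energy above the reactant at its lowest located minimum in the gas phase comes to 6.0 kcal/mol at B3LYP-D3(BJ)/def2-SVP, 4.9 kcal/mol at B3LYP-D3(BJ)/6-31G(d), 6.2 kcal/mol at PBE0-D3(BJ)/def2-SVP and 5.0 kcal/mol at ωB97M-V/def2-TZVP. And what does one pair of those levels differ by? With B3LYP-D3(BJ)/def2-SVP as the reference, PBE0-D3(BJ)/def2-SVP//B3LYP-D3(BJ)/def2-SVP moves the barrier, counted from the reactant at its lowest located minimum, by no more than 0.2 kcal/mol, in electronic energy in the gas phase: the two values count as about the same.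

Where does the step lead? The step has a reaction energy of -48.4 kcal/mol in electronic energy between the minima at the two ends of the path at B3LYP-D3(BJ)/def2-SVP in the gas phase. The path has a reaction energy of -57.0 kcal/mol in electronic energy between the minima at the two ends of the path at ωB97M-V/def2-TZVP//B3LYP-D3(BJ)/def2-SVP in the gas phase.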